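How high is the barrier for this step on nickel? Start from the drawing: `[Ni:1](<-[P:2](C(C)(C)C)(C(C)(C)C)c1c(-c2ccccc2)cccc1)([Cl:4])[CH2:5][CH2:6]c1c(cccc1)C(Sc1c(C(=O)O)nccc1)=O>>[NiH:1]<-1(<-[P:2](C(C)(C)C)(C(C)(C)C)c2c(-c3ccccc3)cccc2)(<-[CH2:5]=[CH:6]1c1ccccc1C(Sc1c(C(=O)O)nccc1)=O)[Cl:4]`. What happens here is the loss of a beta hydrogen from a nickel alkyl to the metal. Read the chain first: Ni1 holds C5, C5 is bonded to C6, and C6 carries H6 and a benzene ring. That ring bears, on its neighbouring carbon, a thioester whose sulfur sits on a pyridine ring, with a carboxylic acid on the ring carbon beside the ring nitrogen. Both geometries and energies were produced by the neural network potential OrbMol v2. An arrow marks a ligand atom that lends electrons to the metal, and arrows from neighbouring carbons stand together for one side-on hold. The ligands of Ni1 at the start include a biphenylyl di-tert-butylphosphine and chloride. P2 and Cl4 stay on Ni1 from start to end, and the thioester and the pyridine ring stay untouched. As drawn, Ni1-H6 forms, and C6-H6 breaks; C6 joins Ni1 as part of the bound alkene. Though it is not drawn, at the start H6 and C6 are already held by Ni1, an agostic contact.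

The forecaster saw the structures, the type of step, the method and a remark on the start, and no number. The forecaster read the start as already primed: an electron-poor, almost T-shaped nickel whose fourth site was taken by the side-on contact, leaving H6 only to slide onto the metal while C5 and C6 turned into a side-on alkene. From this the forecaster expected a small barrier, as first-row metals with a ready agostic contact tend to give. The aryl group on C6 seemed to pull both ways, weakening C6-H6 and gaining conjugation as the alkene formed, while its thioester added bulk beside the huge phosphine and made the alkene a poorer donor, and these effects were taken to cancel roughly. The end gained a strong bond to hydride and a held alkene but lost the alkyl bond and the agostic contact, and it was crowded, so the forecaster judged the step mildly uphill, with the saddle point only a little above the end. A saddle point that late, it reasoned, would have Ni1-H6 almost formed, a little longer than a finished hydride bond.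

Now turn to the computed path. All three points were computed with paired spins, as a singlet. Follow H6 first. In the first minimum Ni1-H6 is 1.64 Å, at the saddle point 1.44 Å, in the second minimum 1.44 Å. C6-H6 is 1.22 Å in the first minimum. No length is given for C6-H6 at the transition state, where the method is less sure. For Ni1-H6 at the transition state the guess stood at 1.47 Å, 0.03 Å too long. Then take the frame around it. Ni1-C6 is 2.15 Å in the first minimum. Ni1-C5 is 1.88 Å in the first minimum and 2.03 Å at the saddle. C5-C6 is 1.47 Å in the first minimum, 1.39 Å at the transition state and 1.35 Å in the second minimum. Ni1-P2 passes from 2.33 Å in the first minimum to 2.22 Å in the transition state and to 2.16 Å in the second minimum. On Ni1, C5 lies opposite P2 at the start and the former H6 opposite Cl4 at the end; forms with the ligands rearranged were not examined. Now the energies. OrbMol v2 aims to copy ωB97M-V/def2-TZVPD, and a small network taught at this level on similar steps corrected its electronic energies. The electronic energies hold no zero-point energy, while a hydrogen moves in this step. The scale is gas-phase electronic energy, from the starting minimum. The top of the path is a saddle point 3.9 kcal/mol above the start. The barrier rests on one starting conformer. The second minimum sits 2.8 kcal/mol above the first. Counting zero-point energy, less than one kcal/mol is left of the reverse barrier. In one direction, forward or back, the barrier is near the error of the method. On the barrier the forecaster named 5.5 kcal/mol, which is 1.6 kcal/mol too high. On end minus start the forecaster gave 3.0 kcal/mol, which is 0.2 kcal/mol too high.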